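A: Take the first look at the structures: `Fc1c(F)c(c(F)c(C[N:3]2C[C@H](O)[C@@H](O)[C@H](O)[C@H]2CO)c1F)F.[CH3:9][Br:5]>>OC[C@@H]1[C@@H](O)[C@H](O)[C@@H](O)C[N@+:3]1(Cc1c(F)c(F)c(F)c(F)c1F)[CH3:9].[Br-:5]`. The forecaster thought that N3 would attack C9 from the rear while bromide would leave along a nearly straight line.

B: What do the drawings themselves give?

A: In kind, the step is a displacement of halide from an alkyl halide by a tertiary amine. N3-C9 forms and C9-Br5 breaks. Two neutral molecules go in, and N3 carries a positive charge in the product, beside a bromide anion. The six-membered ring of the substrate bears three hydroxyl groups and a hydroxymethyl group, and a pentafluorobenzyl group stands on its nitrogen.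

B: How hard should that step be?

A: The forecaster reasoned that making a cation and an anion from two neutral molecules should weigh on the barrier.

B: And the nucleophile?

A: The forecaster judged N3 a poor one for a tertiary amine. It reasoned that the pentafluorobenzyl group would pull electron density from N3, and that the hydroxyl groups and the hydroxymethyl group would add to that pull. Both effects were expected to raise the barrier.

B: Could anything offset them?

A: The hydroxyl groups and the fluorinated ring might offer the departing bromide some stabilization. The forecaster reasoned that the straight line would hold Br5 distant from N3, and that only a flexible group could reach it.

B: What look did it give the transition state?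

A: The forecaster pictured a late one. C9-Br5 should be stretched well beyond its normal length, and N3-C9 should be clearly longer than the final bond.

B: Now the calculation. How high is the step?

A: For the energies, the measure is gas-phase free energy (298 K, 1 atm, low modes after Grimme), from the partners' complex, unless said otherwise. Both geometries and energies are those of OrbMol v2 (a neural network potential). The calculation yields a barrier that comes to 37.8 kcal/mol. The blind guess of 24.0 kcal/mol for the barrier proved 13.8 kcal/mol too low. One starting conformer underlies the barrier.

B: How far have the two bonds changed at the transition state?

A: The charges and the Wiberg bond orders come from GFN2-xTB. The computed picture has N3-C9 with a bond order of 0.38 at the saddle and C9-Br5 with a bond order of 0.56.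

B: And the breaking bond in ångströms?

A: The optimised structures show C9-Br5 of length 1.94 Å at the reactant end and C9-Br5 measuring 2.49 Å at the saddle. The forecast of 2.50 Å for C9-Br5 proved 0.01 Å too long.

B: The forming bond?

A: Here the computed structures have N3-C9 measuring 1.50 Å at the product end of the path and N3-C9 measuring 1.93 Å at the transition state. The forecast of 2.00 Å for N3-C9 ended up 0.07 Å too long. The potential imitates ωB97M-V/def2-TZVPD.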